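`C/[N+:2]([CH2-:6])=[CH:7]/C.CO[CH:5]=[CH2:8]>>CO[C@H:5]1[C@H:7](C)[N:2](C)[CH2:6][CH2:8]1`

`C/[N+:2]([CH2-:6])=[CH:7]/C.CC(=O)O[CH:5]=[CH2:8]>>CC(=O)O[C@H:5]1[C@H:7](C)[N:2](C)[CH2:6][CH2:8]1`

One class holds both reactions shown: taken from left to right as drawn, either one is a 1,3-dipolar cycloaddition of an azomethine ylide to an alkene.

Same in both members: the left-hand side holds the azomethine ylide `C/[N+:2]([CH2-:6])=[CH:7]/C`, with N2 formally positive, double-bonded to C7 and bonded to C6, which carries the formal negative charge. Its partner is an alkene with the double bond C5-C8: `CO[CH:5]=[CH2:8]` in the methoxy member, `CC(=O)O[CH:5]=[CH2:8]` in the acetoxy member. The right-hand side is one neutral molecule, `CO[C@H:5]1[C@H:7](C)[N:2](C)[CH2:6][CH2:8]1` for the methoxy member and `CC(=O)O[C@H:5]1[C@H:7](C)[N:2](C)[CH2:6][CH2:8]1` for the acetoxy member, with a saturated five-membered ring of N2, C6, C8, C5 and C7. Two bonds form, the same in both: C7-C5 and C6-C8. They join the two molecules at both ends, so the ring closes. C7-N2 drops to a single bond, and C5-C8 drops to a single bond. N2 and C6 end up with zero formal charge. The one group changed is the group on C5, methoxy in one member and acetoxy in the other. It sits directly on C5, an atom whose bonds change, on both sides: on the alkene carbon at the left, on the ring carbon bonded to C7 and C8 at the right. Its oxygen is the atom bonded to C5. What differs stands on that oxygen: a methyl carbon in the methoxy member, a carbonyl carbon bearing a methyl in the acetoxy member.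

Two reaction energies within 1.0 kcal/mol of each other are too close to call; otherwise the more negative one is named as the lower; right-hand side less left-hand side, taken between the separate, relaxed molecules of the two sides: that is either member's reaction energy; structures are not part of the comparison: reactants and products are the gas-phase ones in both media; the level B3LYP-D3(BJ)/def2-SVP and electronic energy are common to the four reaction energies.

Taken in the gas phase, the reaction energy is -63.3 kcal/mol in the methoxy member's case and -66.4 kcal/mol in the acetoxy member's: a difference of 3.1 kcal/mol, and the acetoxy member lies lower.

The methoxy member's reaction energy in a conductor-like polarizable continuum model of toluene amounts to -61.9 kcal/mol, the acetoxy member's to -65.2 kcal/mol: a difference of 3.3 kcal/mol, and the acetoxy member lies lower.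

Run the acetoxy member's reaction forwards and the methoxy member's backwards, on paper: the energy of that exchange is the acetoxy member's reaction energy less the methoxy member's.

The methoxy member's reaction energy shifts by +1.4 kcal/mol between the gas phase and the conductor-like model of toluene; the acetoxy member's shifts by +1.2 kcal/mol; the difference was -3.1 kcal/mol and becomes -3.3 kcal/mol: a change of 0.2 kcal/mol.

From 354 reactions of this class 381 pairs were formed and counted: this change of medium shifts a reaction energy by 2.3 kcal/mol and the difference within a pair by 0.3 kcal/mol, median sizes; in eight pairs out of ten the difference changes by at most 0.5 kcal/mol; a lower member is named in the gas phase in 298 pairs; in the conductor-like model of toluene that member stays lower in 288, gives way in none, and the call is too close in 10; this pair is part of that count.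

Given a further pair from this class, carry the difference in the gas phase over unchanged; eight times out of ten the difference in the conductor-like model of toluene lies within 0.5 kcal/mol of that; the ranking is kept in 288 of 298 ranked pairs; one reaction energy alone shifts by 2.3 kcal/mol in the median, at least double the 0.3 kcal/mol of a difference; whether the continuum model is right in itself, these counts do not say.

Held against that rule, this pair's difference changes by 0.2 kcal/mol, within the rule's 0.5 kcal/mol; the acetoxy member stays the lower member, in the gas phase and in the conductor-like model of toluene.

How often such an estimate holds was counted on some computed cases of the class; for further cases it may hold less often.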